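Which groups sit at the reacting atoms? In `CNC[C:9](C)=[O:3].C[CH3:6]>>CNC[C:9](C)([OH:3])[CH2:6]C` the carbonyl carbon C9 bears a methyl group and a methylene group, and that methylene group is bonded to the nitrogen of a secondary amine, which carries a methyl group and a hydrogen. A carbon-carbon bond forms, a hydrogen-oxygen bond forms, a carbon-hydrogen bond breaks and a carbon-oxygen double bond becomes a single bond: this step and the other members of its class, steps that start from two molecules, taken from a public data set and computed anew, share this pattern of bonds. Membership goes by the changing bonds and by which of them share an atom, not by what else the molecules bear; the largest member has 10 non-hydrogen atoms.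

What does each molecule bring to the step? The ketone `CNC[C:9](C)=[O:3]` supplies the carbonyl pair C9 and O3. Ethane, `C[CH3:6]`, supplies C6, which carries a methyl group and three hydrogens, and H6 is the reacting one of these three.

Which bonds change, and between which atoms? C6-H6 breaks and O3-H6 forms. In the same step C9-C6 forms, and C9-O3 drops to a single bond. At the saddle point the reacting atoms C9, O3, H6 and C6 form a ring of four atoms.

What is new in the product? The tertiary alcohol `C[CH2:6][C:9](C)([OH:3])CNC` has a hydroxyl group on C9, made up of O3 with the former H6, and an ethyl group on C9 through C6, which now bears two hydrogens, its methyl group and C9.

The two barriers are taken from the separated molecules; one level serves throughout, B3LYP-D3(BJ)/def2-SVP, for geometries and harmonic frequencies too; free energies are for ideal gases at 1 atm each, 298.15 K; in this class two molecules meet at the saddle point. A Gibbs free energy of activation adds to the electronic barrier the changes in zero-point energy, thermal enthalpy and, times minus the temperature, entropy. In electronic energy the barrier is 76.5 kcal/mol, in free energy 85.9 kcal/mol: this step's correction comes to +9.4 kcal/mol. Two molecules become one unit at the saddle point, so free motion turns into vibration: the entropy term alone comes to +11.6 kcal/mol. Over 86 counted steps of the class: a median correction of +9.3 kcal/mol, +7.4 kcal/mol to +10.7 kcal/mol for four in five; this step's correction lies inside that range. Adding 9.3 kcal/mol to the electronic barrier of each of these steps gave the one in free energy to within 1.9 kcal/mol in at least four cases in five: the margin to keep. Applied here the rule yields 85.8 kcal/mol, the calculation 85.9 kcal/mol; that leaves 0.1 kcal/mol, which is inside the margin.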